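`C[C:9]1=[CH:1][CH:8]=[CH:4]C1.C[N:5]=[O:3]>>C[C@:9]12C[C@H:4]([CH:8]=[CH:1]1)[O:3][N:5]2C`

`N#C[C:9]1=[CH:1][CH:8]=[CH:4]C1.C[N:5]=[O:3]>>C[N:5]1[C@:9]2(C#N)C[C@@H:4]([CH:8]=[CH:1]2)[O:3]1`

Read from left to right, both reactions drawn here are of one class: each is a hetero-Diels-Alder reaction of a diene with a heterodienophile.

The two structures differ at one position: C9 carries a methyl group in the methyl member and a cyano group in the cyano member. Each diene is a five-membered carbon ring with double bonds at C9-C1 and C8-C4, joined through the single bond C1-C8, and an unlabelled methylene carbon links C4 to C9. The partner in both reactions is nitrosomethane, with a methyl group on N5 and a double bond between N5 and O3. In each reaction two bonds form, C9-N5 and C4-O3, and no bond breaks. C9-C1, C8-C4 and N5-O3 each drop to a single bond, and C1-C8 rises to a double bond. The changed group sits directly on C9, a terminus of the diene and an atom that gains a new bond; C4, the other terminus, carries a hydrogen. Each product is bicyclic: a new six-membered ring contains C9, C1, C8, C4, O3 and N5, and the methylene carbon bridges C4 and C9. In the products, C9 carries its methyl or cyano group alongside N5, C1 and the methylene carbon, and N5 keeps its methyl group.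

Gaps of 1.0 kcal/mol or less are left uncalled; for either member a barrier is the height above the separated molecules; all barriers here come from one level, B3LYP-D3(BJ)/def2-SVP, in the gas phase; one set of geometries, from B3LYP-D3(BJ)/def2-SVP, serves both kinds of energy, and the harmonic frequencies come from there too; for the free energies every molecule counts as an ideal gas at 1 atm and 298.15 K; two freely moving molecules have become one body at the saddle point, which trades translation and rotation for vibration, and the free energy counts this trade where the electronic energy does not. The members are compared by their exo transition states, and the endo ones are left out.

In electronic energy one finds a barrier of 13.1 kcal/mol for the methyl member and of 16.9 kcal/mol for the cyano member: the methyl member has the lower barrier, by 3.8 kcal/mol.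

In free energy, the methyl member has a barrier of 28.5 kcal/mol and the cyano member one of 32.2 kcal/mol; the gap is 3.7 kcal/mol, and the lower barrier is the methyl member's.

With the change of the kind of energy the methyl member's barrier moves by +15.4 kcal/mol and the cyano member's by +15.3 kcal/mol; the gap between the two, counted as the cyano member's barrier less the methyl member's, changes from +3.8 kcal/mol to +3.7 kcal/mol, by 0.1 kcal/mol.

Taking the counted pairs of the class together, 509 pairs of 516 reactions, the sizes of the moves have these medians: 15.2 kcal/mol for a barrier, 0.4 kcal/mol for a gap; for eight of ten gaps the move is 0.7 kcal/mol or less; the order that is called in electronic energy, in 357 pairs, stands in free energy in 325, is turned round in none and is too close to call in 32; this pair is one of those counted.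

With a further pair of the class in view, the gap in electronic energy stands for the gap in free energy, give or take 0.7 kcal/mol in eight cases of ten; a single barrier is another matter: its median move, 15.2 kcal/mol, is at least twice the gap's, 0.4 kcal/mol; the 0.7 kcal/mol comes from the spread of the gaps' moves and says nothing of the error of the harmonic treatment.

Worked on this pair: a move of 0.1 kcal/mol, within the allowance of 0.7 kcal/mol; the pair's order holds: the methyl member has the lower barrier in electronic energy and in free energy.

How often such an estimate holds was counted on some computed cases of the class; for further cases it may hold less often.

Outside that comparison, on the same geometries, the more reliable ωB97M-V/def2-TZVP gives electronic barriers of 21.6 kcal/mol for the methyl member and 23.1 kcal/mol for the cyano member.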